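`F[C:3]F.F[C:5]1=[CH:9]CCCC1>>F[C:3]1(F)[C@:5]2(F)CCCC[C@H:9]12` is the fluoro member, and `F[C:3]F.Br[C:5]1=[CH:9]CCCC1>>F[C:3]1(F)[C@@:5]2(Br)CCCC[C@@H:9]12` is the bromo member. Taken from left to right as drawn, the one reaction is an addition of a singlet carbene to an alkene (cyclopropanation) and so is the other.

The two reactions share their carbene: on the left-hand side of each stands the same molecule, in which C3 carries two fluorine atoms. Beside it stands a cyclohexene whose ring holds the double bond C5-C9. The right-hand side of each is one molecule, a bicyclic compound in which a three-membered ring and a six-membered ring have C5 and C9 in common. The bonds C3-C5 and C3-C9 form, and these two are what the right-hand side has that the left-hand side has not. No bond is lost outright; C5-C9 drops to a single bond. The one group changed from member to member is the halogen atom on C5, itself an atom whose bonds change: fluorine in the fluoro member, bromine in the bromo member. On the left-hand side this halogen sits on an alkene carbon, at one end of C5-C9. On the right-hand side it sits on the same atom, now a ring-fusion carbon bonded to C3, C9 and a methylene carbon.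

Lower means more negative or less positive, and a lower member is named only where the two differ by more than 1.0 kcal/mol; gas phase and electronic energy are common to the four reaction energies; a reaction energy is, for both members, the difference between the separate, relaxed molecules of the two sides, left-hand side subtracted from right-hand side; reactants and products keep the structures optimised at B3LYP-D3(BJ)/def2-SVP, at whichever level their energy is computed. At M06-2X/def2-TZVP, -45.3 kcal/mol is computed as the reaction energy of the fluoro member, -47.2 kcal/mol as that of the bromo member: a difference of 1.9 kcal/mol, and the bromo member lies lower. Taken at ωB97M-V/def2-TZVP, the reaction energy is -42.5 kcal/mol in the fluoro member's case and -44.5 kcal/mol in the bromo member's; the two differ by 2.0 kcal/mol, with the bromo member the lower. The difference, the bromo member's reaction energy less the fluoro member's, is itself a reaction energy: that of a formal exchange, the bromo member's reaction run forwards and the fluoro member's run backwards. Putting ωB97M-V/def2-TZVP in place of M06-2X/def2-TZVP shifts the fluoro member's reaction energy by +2.8 kcal/mol and the bromo member's by +2.7 kcal/mol; the difference reads -1.9 kcal/mol at M06-2X/def2-TZVP and -2.0 kcal/mol at ωB97M-V/def2-TZVP and so changes by 0.1 kcal/mol. For 106 pairs from 78 reactions of the class, the median sizes are 2.7 kcal/mol for the shift of a reaction energy and 0.2 kcal/mol for the change of a difference; in eight pairs out of ten the change stays at 0.5 kcal/mol or less; a lower member can be named at M06-2X/def2-TZVP in 64 pairs: at ωB97M-V/def2-TZVP the same member is lower in 57, the other in none, and the call is too close in 7; this pair is part of that count. If the pair is a new one of this class, the difference at M06-2X/def2-TZVP serves as the estimate at ωB97M-V/def2-TZVP, to within 0.5 kcal/mol eight times out of ten; in 57 of the 64 ranked pairs the lower member stays the same; the 0.2 kcal/mol of a difference compares with 2.7 kcal/mol for a reaction energy on its own: at least double; agreement between the two settings is counted; the accuracy of either level is a separate matter. This pair's own difference changes by 0.1 kcal/mol between the two settings, within the rule's 0.5 kcal/mol; and the bromo member keeps the lower reaction energy from M06-2X/def2-TZVP to ωB97M-V/def2-TZVP.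

How often such an estimate holds was counted on some computed cases of the class; for further cases it may hold less often.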